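What does the barrier of this step look like, and what can I carry over to a further reaction of its class?

Let us start with the groups around the reacting atoms in the reaction as drawn, `C[C:1](=[O:2])[C@@H:4](C1OCCO1)[SiH:5](C)C>>C/[C:1]([O:2][SiH:5](C)C)=[CH:4]/C1OCCO1`: C1 carries a methyl group and a double bond to O2, and its neighbour C4 carries a dimethylsilyl group and a dioxolane ring. The step drawn here, read from left to right, is a 1,3-shift of a silyl group from carbon to oxygen.

Now take the left-hand molecule more slowly. C1 is a carbonyl carbon with three neighbours: the methyl carbon, O2 and C4. O2 is bound to C1 alone. C4 has four different neighbours: a hydrogen, C1, Si5 and one carbon of the ring, and the drawing gives this stereocentre a defined configuration. Si5 carries one hydrogen and two methyl groups, and its fourth neighbour is C4. The ring has five members: two oxygen atoms, two methylene carbons, and the carbon between the two oxygens, which is the one attached to C4.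

Four bonds change, all among C1, O2, C4 and Si5. Si5-O2 forms. Si5-C4 breaks. C4-C1 rises to a double bond. C1-O2 drops to a single bond. The methyl groups, the hydrogen on Si5 and the ring keep their connections on both sides of the arrow.

What is new in the right-hand molecule is an oxygen that joins carbon to silicon and a carbon-carbon double bond next to the ring. C4 now bears its hydrogen, the ring carbon and C1, and the stereocentre of the left-hand molecule is gone.

Both barriers count from the reactant at its lowest located minimum, at B3LYP-D3(BJ)/def2-SVP in the gas phase, with geometries and harmonic frequencies of that level; in this class one molecule passes through the saddle point. Zero-point energy is what a molecule's vibrations keep at absolute zero; a barrier takes in its change from starting point to saddle point. This reaction's barrier: 34.7 kcal/mol in electronic energy, 34.1 kcal/mol with zero-point energy; the correction is -0.6 kcal/mol. 135 reactions counted for the class: a median correction of -1.0 kcal/mol, four in five between -1.2 kcal/mol and -0.8 kcal/mol. A margin of 0.2 kcal/mol around the electronic barrier less 1.0 kcal/mol took in at least four in five of these reactions: keep it for a further reaction. Here: 34.7 kcal/mol less 1.0 kcal/mol leaves 33.7 kcal/mol, against 34.1 kcal/mol computed: 0.4 kcal/mol apart, outside the margin.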